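Which groups sit on the reacting atoms, and which sit next to them? The reaction as drawn is `C[Si](C)(C)/[CH:7]=[CH:1]/[CH2:9][SiH:3](C)C>>C[Si](C)(C)[C@H:7]([SiH:3](C)C)[CH:1]=[CH2:9]`. As drawn, from left to right, this step is a 1,3-silyl shift of an allylsilane.

What does the reactant hold? Its three reacting carbons form a chain: C7, C1, C9. C7 and C1 are joined by a double bond, drawn trans, and each of them carries one hydrogen. C7 also carries a trimethylsilyl group. C9 is a methylene carbon, bonded to C1 on one side and to Si3 on the other. Si3 carries two methyl groups and one hydrogen, and it is the silicon of a dimethylsilyl group. Each end of the carbon chain thus bears one silicon group. Neither molecule has a ring as drawn, and neither has a formal charge.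

Which bonds to silicon change? Si3-C9 breaks and Si3-C7 forms. Si3 keeps its two methyl groups and its hydrogen. The silicon of the trimethylsilyl group keeps its three methyl groups and stays on C7, and no bond to that silicon changes.

Which bonds between carbons change? C1-C7 drops to a single bond, and C9-C1 rises to a double bond.

What is new in the product? C1 and C9 now form a vinyl group with C9 as its methylene end. C7 bears four different substituents: hydrogen, the trimethylsilyl group, the dimethylsilyl group and the vinyl group. It is a stereocentre, drawn with one configuration.

Geometries from B3LYP-D3(BJ)/def2-SVP; on them electronic energies in the gas phase, barriers from the reactant at its lowest located minimum.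

-2.8 kcal/mol: by so much this step's barrier moves from B3LYP/def2-SVP, 51.2 kcal/mol, to B3LYP-D3(BJ)/def2-SVP, 48.4 kcal/mol.

In its class, 138 steps computed alike, the same change comes to -1.6 kcal/mol in the median and to between -2.6 kcal/mol and -0.4 kcal/mol in eight of ten: this step lies under the lower end of that span.

For a next step of this class computed alike: add the class's median to the barrier at B3LYP/def2-SVP and allow for 1.2 kcal/mol: in eight of ten or more of these steps the sum lay that near the barrier at B3LYP-D3(BJ)/def2-SVP.

This step's own sum, 49.6 kcal/mol, misses its barrier at B3LYP-D3(BJ)/def2-SVP by 1.2 kcal/mol: within the allowance; the allowance is the longer of the span's two sides, so a step beyond the span's nearer end can still lie within the allowance; taken as it is, the barrier at B3LYP/def2-SVP misses that at B3LYP-D3(BJ)/def2-SVP by 2.8 kcal/mol; this step is one of the 138 steps counted.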